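`CC(C)(C)[S@:9](=[O:4])[S:6][CH2:1]C#N`

Five atoms make up the ring in which the bonds change, C1, H1, O4, S9 and S6, and the reaction as drawn is `CC(C)(C)[S@:9](=[O:4])[S:6][CH2:1]C#N>>CC(C)(C)[S:9][OH:4].N#C[CH:1]=[S:6]`. As drawn, from left to right, this step is a syn elimination of a thiosulfinate over five centres, giving a thiocarbonyl compound and a sulfenic acid.

In the reactant `CC(C)(C)[S@:9](=[O:4])[S:6][CH2:1]C#N`, S9 carries a tert-butyl group and the oxygen O4, and a single bond joins it to S6. S6 is bonded to C1, a carbon that bears the cyano group and the hydrogen H1. The ring closes through H1 and O4, two atoms that are unbonded in the reactant. Of the bonds as drawn, one forms and two break: H1-O4 forms, while C1-H1 and S6-S9 break. C1-S6 rises to a double bond and S9-O4 drops to a single bond. The products are `CC(C)(C)[S:9][OH:4]`, which holds the tert-butyl group, S9, O4 and H1, and `N#C[CH:1]=[S:6]`, which holds C1, S6 and the cyano group.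

One saddle point lies between these structures, and its barrier can be quoted as several numbers. How high does it stand? From which starting point is the count made? What becomes of the number when the same geometries are taken to other levels?

For this step, energies are given in electronic energy at ωB97M-V/def2-TZVP//B3LYP-D3(BJ)/def2-SVP in the gas phase and a barrier is counted from the reactant at its lowest located minimum, unless something else is named. On that count the calculation arrives at a barrier of 22.9 kcal/mol in electronic energy above the reactant at its lowest located minimum at ωB97M-V/def2-TZVP//B3LYP-D3(BJ)/def2-SVP in the gas phase.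

The reactant at its lowest located minimum is one zero. The minimum at the reactant end of the path is a starting point of its own. From there the same saddle point has a barrier of 21.0 kcal/mol in electronic energy above the minimum at the reactant end of the path at ωB97M-V/def2-TZVP//B3LYP-D3(BJ)/def2-SVP in the gas phase.

Now the level of theory. The structures stay in place, and the energy is evaluated anew on each of them. With the saddle point and the minima on both sides kept as optimised at B3LYP-D3(BJ)/def2-SVP, the barrier in electronic energy above the reactant at its lowest located minimum in the gas phase comes to 14.5 kcal/mol at B3LYP-D3(BJ)/def2-SVP, 18.6 kcal/mol at M06-2X/6-31G(d), 23.3 kcal/mol at ωB97X-D/def2-TZVP and 22.9 kcal/mol at ωB97M-V/def2-TZVP.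

Two of these values can also be read as shifts. Set against B3LYP-D3(BJ)/def2-SVP, M06-2X/6-31G(d)//B3LYP-D3(BJ)/def2-SVP raises the barrier, counted from the reactant at its lowest located minimum, by 4.1 kcal/mol; both barriers are in electronic energy in the gas phase. Likewise, set against B3LYP-D3(BJ)/def2-SVP, ωB97X-D/def2-TZVP//B3LYP-D3(BJ)/def2-SVP raises the barrier, counted from the reactant at its lowest located minimum, by 8.8 kcal/mol; both barriers are in electronic energy in the gas phase.

What remains is where the step leads. The path ends with a 19.4 kcal/mol reaction energy in electronic energy between the minima at the two ends of the path at ωB97M-V/def2-TZVP//B3LYP-D3(BJ)/def2-SVP in the gas phase. The step has an 8.6 kcal/mol reaction energy in electronic energy between the minima at the two ends of the path at B3LYP-D3(BJ)/def2-SVP in the gas phase.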